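The same two molecules, `[CH2:4]=[S+:2][O-:1]` and `C[C:6]#[C:7]c1cccc(C#N)c1`, can join in two ways, and the paths differ only in which end of the triple bond meets which end of the sulfur-containing chain. The former is a chain of three heavy atoms: the methylene carbon C4, the sulfur S2 and the oxygen O1, with a formal positive charge on S2 and a formal negative charge on O1. The latter has a triple bond between C6, which carries a methyl group, and C7, which carries the ring with the cyano group. Each end of the chain, C4 and O1, can bond to either carbon of the triple bond. On path 2, C4-C7 and O1-C6 form, and the product is `C[C:6]1=[C:7](c2cccc(C#N)c2)[CH2:4][S:2][O:1]1`. On path 1, C4-C6 and O1-C7 form, and the product is `C[C:6]1=[C:7](c2cccc(C#N)c2)[O:1][S:2][CH2:4]1`. Each product is a five-membered ring that holds C4, S2, O1, C6 and C7. On both paths two bonds form, C4-S2 drops to a single bond and C6-C7 drops to a double bond. What does each transition state look like, how high does each barrier stand, and does the calculation set one path apart from the other?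

For the new bonds, two measures serve, distance and bond order, and by bond order is meant the Wiberg bond order in the IAO basis, at B3LYP-D3(BJ)/def2-SVP. On either path the reacting atoms form a ring of five atoms at the transition state. Take path 2, where C4 meets the ring-bearing C7 and O1 meets the methyl-bearing C6. The optimised structure has C4-C7 at 2.22 Å and O1-C6 at 2.14 Å at the transition state of path 2. In terms of bond order, C4-C7 has covered 33% of the way to its product bond order, and O1-C6 has covered 27% of the way to its product bond order. On path 1 the pairing is swapped: C4 meets the methyl-bearing C6 and O1 meets the ring-bearing C7. Here the calculation finds C4-C6 at 2.06 Å and O1-C7 at 2.52 Å at the transition state of path 1. Measured by bond order, C4-C6 has covered 41% of the way to its product bond order, and O1-C7 has covered 17% of the way to its product bond order.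

Both paths start from the same two molecules, and the next question is the height of each barrier. The level is ωB97M-V/def2-TZVP//B3LYP-D3(BJ)/def2-SVP in the gas phase and the energies are given in electronic energy, unless something else is named; a barrier is counted from the separated molecules. Side by side, the barrier in electronic energy above the separated molecules at ωB97M-V/def2-TZVP//B3LYP-D3(BJ)/def2-SVP in the gas phase on path 1, 23.4 kcal/mol, and that on path 2, 22.6 kcal/mol, are about the same. As a gap, the barrier in electronic energy above the separated molecules at ωB97M-V/def2-TZVP//B3LYP-D3(BJ)/def2-SVP in the gas phase of path 2 and that of path 1 lie 0.8 kcal/mol apart, which counts as about the same. For the choice between the two, path 2 and path 1 lie too close to name a winner.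

What sets the two transition states apart? One question is the balance between the new bonds. Which of them has come further on path 1? At the transition state of path 1, O1-C7 is less advanced than C4-C6. A second question is the place of the transition state along each path. The transition state is early in both paths.

Beyond the barrier lie the two rings, which hold the same atoms in different connections: C4 is bonded to C7 and O1 to C6 in one, C4 to C6 and O1 to C7 in the other. What energy separates each ring from the starting molecules? The reaction energy in electronic energy between the separate, relaxed molecules of the two sides at ωB97M-V/def2-TZVP//B3LYP-D3(BJ)/def2-SVP in the gas phase on path 1, -49.4 kcal/mol, is higher than that on path 2, -51.3 kcal/mol. How do the two barriers read at the level used for the geometries? The barrier in electronic energy above the separated molecules at B3LYP-D3(BJ)/def2-SVP in the gas phase on path 1, 12.6 kcal/mol, and that on path 2, 12.9 kcal/mol, are about the same.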